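`Br[c:4]1[cH:1][cH:5]o[cH:2]1.O=C[CH:3]=[CH2:6]>>O=C[C@H:3]1[C@H:2]2O[C@H:5]([CH:1]=[C:4]2Br)[CH2:6]1`

`Br[c:4]1[cH:1][cH:5]o[cH:2]1.COC(=O)[CH:3]=[CH2:6]>>COC(=O)[C@H:3]1[C@H:2]2O[C@H:5]([CH:1]=[C:4]2Br)[CH2:6]1`

The pair shown is made of two reactions of a single class: from left to right as drawn, a Diels-Alder reaction each time.

Same in the formyl member and the methoxycarbonyl member: the bromofuran `Br[c:4]1[cH:1][cH:5]o[cH:2]1` stands on the left, a five-membered ring of C2, C4, C1, C5 and the oxygen, with bromine on C4. Its partner on the left is `O=C[CH:3]=[CH2:6]` in the formyl member and `COC(=O)[CH:3]=[CH2:6]` in the methoxycarbonyl member: a terminal alkene with C6 as the methylene end and C3 as the carbon that carries the group. On the right stands a single molecule, `O=C[C@H:3]1[C@H:2]2O[C@H:5]([CH:1]=[C:4]2Br)[CH2:6]1` for the formyl member and `COC(=O)[C@H:3]1[C@H:2]2O[C@H:5]([CH:1]=[C:4]2Br)[CH2:6]1` for the methoxycarbonyl member. The bond changes are identical in the two reactions. C5-C6 and C2-C3 are the two new bonds; they close a six-membered ring of C2, C3, C6, C5, C1 and C4, and the oxygen ends up as a bridge between C2 and C5. What is gone is double bonds: C5-C1, C4-C2 and C6-C3 each drops to a single bond, and C1-C4 rises to a double bond. The one group changed is the group on C3, formyl in one member and methoxycarbonyl in the other. On the left, C3 is an alkene carbon; on the right, it is a ring carbon bound to C2 and C6. On both sides the group sits directly on C3, an atom whose bonds change.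

Both reaction energies are defined alike: the difference between the separate, relaxed molecules of the two sides, with the left-hand side subtracted; the four reaction energies are electronic energies, computed for the gas phase; at neither level is a structure relaxed again: reactants and products stand as optimised at B3LYP-D3(BJ)/def2-SVP; lower means more negative or less positive, and a lower member is named only where the two differ by more than 1.0 kcal/mol. The formyl member's reaction energy at B3LYP-D3(BJ)/def2-SVP amounts to -10.9 kcal/mol, the methoxycarbonyl member's to -12.7 kcal/mol; the methoxycarbonyl member's reaction energy is the lower of the two, by 1.8 kcal/mol. At B3LYP-D3(BJ)/def2-TZVP the formyl member shows a reaction energy of -6.0 kcal/mol, the methoxycarbonyl member one of -8.0 kcal/mol: the methoxycarbonyl member is lower in reaction energy by 2.0 kcal/mol. The difference, the methoxycarbonyl member's reaction energy less the formyl member's, is itself a reaction energy: that of a formal exchange, the methoxycarbonyl member's reaction run forwards and the formyl member's run backwards. As the level changes, the formyl member's reaction energy shifts by +4.9 kcal/mol, the methoxycarbonyl member's by +4.7 kcal/mol; the difference was -1.8 kcal/mol and becomes -2.0 kcal/mol: a change of 0.2 kcal/mol. From 3,825 reactions of this class 3,580 pairs were formed and counted: one reaction energy shifts by 7.7 kcal/mol and a pair's difference by 0.4 kcal/mol (median sizes); in eight pairs out of ten the difference changes by 0.9 kcal/mol at most; a lower member is named at B3LYP-D3(BJ)/def2-SVP in 2,304 pairs; at B3LYP-D3(BJ)/def2-TZVP that member stays lower in 2,049, gives way in 27, and the call is too close in 228; that count includes this pair. If the pair is a new one of this class, the difference at B3LYP-D3(BJ)/def2-SVP is kept as the estimate at B3LYP-D3(BJ)/def2-TZVP, with 0.9 kcal/mol either way covering eight cases out of ten; the ranking is kept in 2,049 of 2,304 ranked pairs; the 0.4 kcal/mol of a difference compares with 7.7 kcal/mol for a reaction energy on its own: at least double; the 0.9 kcal/mol reflects how the differences scatter, not how accurate either level is. This pair: a change of 0.2 kcal/mol in the difference, within the 0.9 kcal/mol that covers eight pairs in ten; and the methoxycarbonyl member keeps the lower reaction energy from B3LYP-D3(BJ)/def2-SVP to B3LYP-D3(BJ)/def2-TZVP.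

How often such an estimate holds was counted on some computed cases of the class; for further cases it may hold less often.

For steps of this kind the more reliable ωB97M-V/def2-TZVP puts the reaction energy about 10 kcal/mol lower than B3LYP-D3(BJ)/def2-TZVP does.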